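What do the drawn structures say before any energy is asked for? In the diene `Cl[C:4]1=[CH:6][CH:7]=[CH:2]C1`, a five-membered ring, C4 carries a chlorine atom and C2 carries a hydrogen; both are joined to the ring's methylene group. C6 and C7 lie between them. In `O=C[CH:3]=[CH2:9]`, C3 bears the aldehyde group and C9 is a plain methylene end. The product `O=C[C@@H:3]1[C@:4]2(Cl)C[C@@H:2]([CH:7]=[CH:6]2)[CH2:9]1` has C4 joined to C3 and C2 joined to C9, so the chlorine and the aldehyde group end up on neighbouring carbons.

Which bonds must change? C4-C3 forms and C2-C9 forms. C4-C6, C7-C2 and C3-C9 each drop to a single bond, and C6-C7 rises to a double bond. At the saddle point the reacting atoms make up a ring of six atoms; its shape is exo, with the acrolein s-cis. The saddle point and the minima on both sides were optimised at B3LYP-D3(BJ)/def2-SVP in the gas phase; every other level is a single point on those geometries.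

How high is the barrier, and how much does the answer depend on the level that is asked? A convention is needed before any number: unless something else is named, an energy here is an electronic energy at B3LYP-D3(BJ)/def2-SVP in the gas phase, and a barrier is counted from the separated molecules.

What does leaving the geometry's own level do to the barrier? According to the calculation, in electronic energy in the gas phase, the change from B3LYP-D3(BJ)/def2-SVP to M06-2X/6-311+G(d,p)//B3LYP-D3(BJ)/def2-SVP raises the barrier, counted from the separated molecules, by 4.4 kcal/mol. For the remaining level, in electronic energy in the gas phase, the change from B3LYP-D3(BJ)/def2-SVP to ωB97X-D/def2-TZVP//B3LYP-D3(BJ)/def2-SVP raises the barrier, counted from the separated molecules, by 8.9 kcal/mol.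

What, then, are the barriers themselves? Taken in the same order of levels, with the saddle point and the minima on both sides kept as optimised at B3LYP-D3(BJ)/def2-SVP, the barrier in electronic energy above the separated molecules in the gas phase comes to 6.4 kcal/mol at B3LYP-D3(BJ)/def2-SVP, 10.8 kcal/mol at M06-2X/6-311+G(d,p) and 15.3 kcal/mol at ωB97X-D/def2-TZVP.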